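`CC(=O)[C@H:6]1C[CH:2]=[CH:4][CH:9]=[CH:1]1`

Let us start with the bonds. H6-C6 breaks and H6-C2 forms: one hydrogen leaves the ring carbon that carries the acetyl group and arrives at the other end of the diene. We draw the reactant as `CC(=O)[C@H:6]1C[CH:2]=[CH:4][CH:9]=[CH:1]1` and the product as `CC(=O)[C:6]1=[CH:1][CH:9]=[CH:4][CH2:2]C1`.

Now we walk round the ring. C6 is joined to C1, then come C9, C4 and C2, and a methylene group links C2 back to C6. In the reactant the double bonds are C1-C9 and C4-C2. As the hydrogen crosses, C6-C1 rises to a double bond. C1-C9 drops to a single bond. C9-C4 rises to a double bond. C4-C2 drops to a single bond. So the diene is displaced by one position, and in the product it begins at C6, the carbon that bears the acetyl group. The six-membered ring itself stays intact, and the methyl ketone is untouched as drawn.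

The saddle point that the search locates has the acetyl carbonyl group s-cis to the forming C6-C1 double bond. Its geometry, and those of the minima on both sides, come from B3LYP-D3(BJ)/def2-SVP in the gas phase; every other level is a single point on these structures.

What do we want to know? How high does H6 have to be carried on its way between C6 and C2? What does the new position of the diene give back? And how does the answer look from level to level?

A word on conventions before any energy goes on the board: unless something else is named, an energy here is an electronic energy at B3LYP-D3(BJ)/def2-SVP in the gas phase, and a barrier is counted from the reactant at its lowest located minimum.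

For the climb, the optimisation level gives a barrier in electronic energy above the reactant at its lowest located minimum at B3LYP-D3(BJ)/def2-SVP in the gas phase that comes to 39.5 kcal/mol. For the balance of the two sides we write a reaction energy in electronic energy between the separate, relaxed molecules of the two sides at B3LYP-D3(BJ)/def2-SVP in the gas phase that comes to -6.1 kcal/mol.

We keep the basis set and change the rest. Here the single points yield a barrier in electronic energy above the reactant at its lowest located minimum at ωB97X-D/def2-SVP//B3LYP-D3(BJ)/def2-SVP in the gas phase that comes to 41.6 kcal/mol. As for the difference, set against B3LYP-D3(BJ)/def2-SVP, ωB97X-D/def2-SVP//B3LYP-D3(BJ)/def2-SVP raises the barrier, counted from the reactant at its lowest located minimum, by 2.1 kcal/mol, both in electronic energy in the gas phase. The two sides are separated by a reaction energy in electronic energy between the separate, relaxed molecules of the two sides at ωB97X-D/def2-SVP//B3LYP-D3(BJ)/def2-SVP in the gas phase that comes to -5.1 kcal/mol.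

Next come the two levels with the other basis set. One of them returns a barrier in electronic energy above the reactant at its lowest located minimum at M06-2X/def2-TZVP//B3LYP-D3(BJ)/def2-SVP in the gas phase that comes to 41.6 kcal/mol. On the board beside it, set against B3LYP-D3(BJ)/def2-SVP, M06-2X/def2-TZVP//B3LYP-D3(BJ)/def2-SVP raises the barrier, counted from the reactant at its lowest located minimum, by 2.1 kcal/mol, both in electronic energy in the gas phase. Its balance is a reaction energy in electronic energy between the separate, relaxed molecules of the two sides at M06-2X/def2-TZVP//B3LYP-D3(BJ)/def2-SVP in the gas phase that comes to -5.1 kcal/mol.

For the remaining level we note a barrier in electronic energy above the reactant at its lowest located minimum at ωB97M-V/def2-TZVP//B3LYP-D3(BJ)/def2-SVP in the gas phase that comes to 41.7 kcal/mol. Beside that, set against B3LYP-D3(BJ)/def2-SVP, ωB97M-V/def2-TZVP//B3LYP-D3(BJ)/def2-SVP raises the barrier, counted from the reactant at its lowest located minimum, by 2.2 kcal/mol, both in electronic energy in the gas phase. The last entry on the board is a reaction energy in electronic energy between the separate, relaxed molecules of the two sides at ωB97M-V/def2-TZVP//B3LYP-D3(BJ)/def2-SVP in the gas phase that comes to -4.7 kcal/mol.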